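Let us start at the board with what each reacting atom carries. In the partner `[CH2:3]=[CH:2]OC` the methoxy group sits on C2, and C3 is a bare methylene end. In the other molecule, here `COC(=O)C[C:5]#[N+:4][S-:9]`, C5 is triply bonded to N4 as drawn, N4 bears the positive charge and S9 bears the negative one. C5 also carries the one group that varies. Two bonds form in every member: C5-C2 and S9-C3. As drawn, C2-C3 drops to a single bond and C5-N4 goes from a triple to a double bond. Written out for the (methoxycarbonyl)methyl member, the step is `COC(=O)C[C:5]#[N+:4][S-:9].CO[CH:2]=[CH2:3]>>COC(=O)C[C:5]1=[N:4][S:9][CH2:3][C@@H:2]1OC`. The product `COC(=O)CC1=NSC[C@@H]1OC` has a five-membered ring.

What differs is the group on C5, and we can sort the four groups by what touches that carbon. The (methoxycarbonyl)methyl group of `COC(=O)C[C:5]#[N+:4][S-:9]` and the propyl group of `CCC[C:5]#[N+:4][S-:9]` both reach C5 through a methylene carbon. In the first that methylene carries the ester group, and in the second it continues into a plain alkyl chain. In `[S-:9][N+:4]#[C:5]c1ccc(Cl)cc1` and `Fc1ccccc1[C:5]#[N+:4][S-:9]` a benzene ring is bonded directly to C5. The halogen stands para to that bond in the 4-chlorophenyl member and ortho to it in the 2-fluorophenyl member.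

Before any number, what would one say from these drawings alone? The forecaster reasoned that a group withdrawing electron density from C5 should bring the barrier down. It reasoned that conjugation with the forming carbon-nitrogen double bond should do the same. The forecaster expected a plain alkyl donor to raise the barrier. The forecaster reasoned that an aryl ring on C5 should delocalize the developing charge and that both halogens should withdraw inductively. The forecaster judged that the ortho fluorine should act most strongly because it is nearest to C5. It expected that 2-fluorophenyl would be lowest, with 4-chlorophenyl close behind. The forecaster thought that the ester of the (methoxycarbonyl)methyl group should help through the bonds alone, and that this member would sit third. The forecaster expected that the propyl group would offer the transition state no help, and that its barrier would be the highest of the four.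

Now we turn to the calculation. For everything that comes next, the level is ωB97M-V/def2-TZVP//B3LYP-D3(BJ)/def2-SVP in the gas phase and the energies are given in electronic energy, unless something else is named; a barrier is counted from the separated molecules. On the sequence of the four barriers, the blind forecast that the barriers would rise in the order the 2-fluorophenyl member, the 4-chlorophenyl member, the (methoxycarbonyl)methyl member and the propyl member does not hold: in rising order of the barrier in electronic energy above the separated molecules at ωB97M-V/def2-TZVP//B3LYP-D3(BJ)/def2-SVP in the gas phase: the (methoxycarbonyl)methyl member, 11.2 kcal/mol; the 4-chlorophenyl member, 12.8 kcal/mol, and the 2-fluorophenyl member, 13.0 kcal/mol, and the propyl member, 13.1 kcal/mol, about the same. Across the series we have a range of 1.9 kcal/mol between the lowest and the highest value of the barrier in electronic energy above the separated molecules at ωB97M-V/def2-TZVP//B3LYP-D3(BJ)/def2-SVP in the gas phase in the series.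

What else changes from member to member? We take the energy of the whole step. In rising order of the reaction energy in electronic energy between the separate, relaxed molecules of the two sides at ωB97M-V/def2-TZVP//B3LYP-D3(BJ)/def2-SVP in the gas phase: the (methoxycarbonyl)methyl member, -49.8 kcal/mol; the 4-chlorophenyl member, -48.2 kcal/mol; the 2-fluorophenyl member, -46.9 kcal/mol; the propyl member, -45.4 kcal/mol.

Next we go inside the transition state, and here the charges are IAO charges and the bond orders are of Wiberg's kind, in the IAO basis, at B3LYP-D3(BJ)/def2-SVP. The transition state is early in all four members. We can now ask how far each forming bond has come, keeping the order we have used at the board. C5-C2 stands at 33% of its change in bond order at the transition state of the (methoxycarbonyl)methyl member, and S9-C3 stands at 30% of its change in bond order. Next on the board, C5-C2 stands at 34% of its change in bond order at the transition state of the 4-chlorophenyl member, and S9-C3 stands at 31% of its change in bond order. For the plain chain, C5-C2 stands at 35% of its change in bond order at the transition state of the propyl member, and S9-C3 stands at 31% of its change in bond order. Then the ortho fluorine: C5-C2 stands at 34% of its change in bond order at the transition state of the 2-fluorophenyl member, and S9-C3 stands at 32% of its change in bond order.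

Let us write the charges up as well, at the carbon end of the three-atom unit. The calculation places 0.10 e on C5 at the transition state of the (methoxycarbonyl)methyl member and 0.09 e on C5 at the transition state of the 4-chlorophenyl member. Beside them go 0.11 e on C5 at the transition state of the propyl member and 0.08 e on C5 at the transition state of the 2-fluorophenyl member. We move along to the sulfur end of the same unit. There we write 0.02 e on S9 at the transition state of the (methoxycarbonyl)methyl member and 0.05 e on S9 at the transition state of the 4-chlorophenyl member. The board then takes 0.00 e on S9 at the transition state of the propyl member and 0.06 e on S9 at the transition state of the 2-fluorophenyl member.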